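The reactant `C=[C:7]([N:2](CN)[NH2:4])[CH2:8]O` carries three groups on its nitrogen N2: the amino nitrogen N4 with its hydrogen H4, an aminomethyl arm, and the vinylic carbon C7. C7 in turn holds a terminal methylene through a double bond and the hydroxymethyl carbon C8.

What has to happen to reach the products? The drawings give `[H]/[N:4]=[N+:2](\CN)[C-:7]=C` and `O[CH3:8]`. C8 leaves C7 with its oxygen still attached, so C8-C7 breaks. C8 arrives in methanol with one hydrogen that it did not have, and that hydrogen is H4. N4-H4 breaks, and C8-H4 forms. In the drawn product N2 bears a positive formal charge, C7 a negative one, and N2-N4 rises to a double bond.

How high is the barrier of such a step, asked before this case itself is treated? A set of related reactions offers a starting number, and it has to be said what makes them related.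

The class is defined by the bonds that form, break and change their bond order (C8-H4 forms, C8-C7 and N4-H4 break, and N2-N4 changes its bond order), by one reactant molecule and by the RGD1 data set, computed anew at B3LYP-D3(BJ)/def2-SVP; nothing else is shared by rule. The numbers of the class are counted over 30 of the reactions of this class from the RGD1 data set that we have computed anew, each with a path of our own that joins its two ends.

An energy now needs its convention: unless something else is named, an energy here is an electronic energy at ωB97M-V/def2-TZVP on geometries from B3LYP-D3(BJ)/def2-SVP in the gas phase, and a barrier is counted from the minimum at the reactant end of the path.

Where does the set lie? Its middle is a median barrier of the class of 74.1 kcal/mol in electronic energy above the minimum at the reactant end of the path. Toward the bottom of the spread stands a 10th-percentile barrier of the class of 63.9 kcal/mol. For the energy between the two ends, the set has a median reaction energy of the class of 33.6 kcal/mol in electronic energy.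

What does this yield for the present molecule, and how good is such a number? Held against the calculation, the class card's estimate of 74.0 kcal/mol for the barrier in electronic energy above the minimum at the reactant end of the path at ωB97M-V/def2-TZVP//B3LYP-D3(BJ)/def2-SVP in the gas phase, made without this reaction, came out 17.0 kcal/mol too low. The quality of the procedure over the set is given by a mean absolute error of 8.5 kcal/mol for the card's own estimate of the barrier in electronic energy (the median of the other members), each member left out in turn.

What does the calculation itself find for this step? The climb to the saddle point is a barrier of 91.0 kcal/mol in electronic energy above the minimum at the reactant end of the path at ωB97M-V/def2-TZVP//B3LYP-D3(BJ)/def2-SVP in the gas phase. The two fragments then settle at a reaction energy of 54.9 kcal/mol in electronic energy between the minima at the two ends of the path at ωB97M-V/def2-TZVP//B3LYP-D3(BJ)/def2-SVP in the gas phase.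

What does the saddle point look like? Three distances describe it, and the set gives a frame for two of them. For the carbon-carbon bond the frame runs from a 10th-percentile C8-C7 length of 2.13 Å at the transition states of the class to a 90th-percentile C8-C7 length of 2.56 Å. For the bond from nitrogen to hydrogen the upper mark is a 90th-percentile N4-H4 length of 1.40 Å.

How close do the length estimates come? For the breaking carbon-carbon bond, the class card's estimate of 2.46 Å for C8-C7 at the transition state, made without this reaction, came out 0.08 Å too long. For the hydrogen's old bond, the class card's estimate of 1.26 Å for N4-H4 at the transition state, made without this reaction, came out 0.03 Å too short. For its new bond, the class card's estimate of 1.44 Å for C8-H4 at the transition state, made without this reaction, came out 0.03 Å too long. The optimised saddle point of this reaction has C8-H4 at 1.41 Å and C8-C7 at 2.38 Å and N4-H4 at 1.29 Å at the transition state.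

How far has each bond changed there? For that question, bond orders are Wiberg bond orders in the IAO basis, at B3LYP-D3(BJ)/def2-SVP. By this count, C8-C7 is further along than N4-H4 at the transition state, and at the transition state, C8-H4 is less advanced than C8-C7. As for its place along the path, the saddle point is central.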